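Exam question: by which path, and over what barrier, does `CC(=O)Oc1cc[c:8](-[c:6]2[n:3][o:7][c:4](=O)[o:1]2)cn1>>CC(=O)Oc1cc[c:8]([N:3]=[C:6]=[O:1])cn1.O=[C:4]=[O:7]` run, and in which sequence do its bonds change?

A pyridine ring carries an acetoxy group on the carbon next to its ring nitrogen and a five-membered ring on another carbon. The pyridine carbon C8 is bonded to C6. C6 stands between N3 and O1 in the ring, N3 is bonded to O7, and C4 stands between O7 and O1 and carries a carbonyl oxygen. As drawn, C4 leaves with O7 as carbon dioxide, and C6 remains between N3 and O1 in the isocyanate, with C8 now on N3. As drawn, from left to right, this step is a loss of carbon dioxide from a dioxazolone to an isocyanate (the Lossen type). C8-N3 forms, C8-C6 breaks, N3-O7 breaks, C4-O1 breaks. C6-O1 rises to a double bond, and O7-C4 rises to a double bond.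

From the structures one would expect the ring to give way at its weakest links. The forecaster reasoned that these were N3-O7 and C4-O1. The forecaster argued that stretching both would let the carbon dioxide fragment develop while the aryl group stayed on C6. The aryl shift from C6 to N3 should gain its push only once electron deficiency had built up on N3, so C4-O1 should change before C8-N3. The forecaster concluded that the path would run in two stages through one saddle point. The forecaster expected that saddle point roughly midway. The forecaster judged that the weak ring and the stable carbon dioxide would hold the barrier down.

For the path itself, what follows is electronic energy at B3LYP-D3(BJ)/def2-SVP in the gas phase wherever nothing else is named, with each barrier counted from the minimum at the reactant end of the path. By bond order is meant the Wiberg bond order in the IAO basis. Attention goes to the ring bonds N3-O7 and C4-O1 at a point on the climb: at 25% of the stretch of the path in which the bonds change the electronic energy at B3LYP-D3(BJ)/def2-SVP in the gas phase is 37.4 kcal/mol above the minimum at the reactant end of the path, with C8-N3 at 2.26 Å (bond order 0.06), C8-C6 at 1.51 Å (0.93), N3-O7 at 1.74 Å (0.62), C4-O1 at 1.95 Å (0.37).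

Where does the transition state lie? The transition state lies at 36% of the stretch of the path in which the bonds change. The blind forecast that the transition state would be central holds: the four forming and breaking bonds have made 45% of their change in bond order at the transition state, on average: by that measure (under 40% early, over 60% late) it is central; where it lies on the way, in per cent of the stretch, is another measure.

How high is the saddle point? The calculation gives a barrier of 44.3 kcal/mol in electronic energy above the minimum at the reactant end of the path at ωB97M-V/def2-TZVP//B3LYP-D3(BJ)/def2-SVP in the gas phase. Beside it stands a barrier of 41.7 kcal/mol in electronic energy above the minimum at the reactant end of the path at B3LYP-D3(BJ)/def2-SVP in the gas phase. The blind forecast of 31.0 kcal/mol for the barrier in electronic energy above the minimum at the reactant end of the path at B3LYP-D3(BJ)/def2-SVP in the gas phase came out 10.7 kcal/mol too low.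

Do the bonds change together or one after the other? The blind forecast that the path would run in two stages does not hold: along the path the bonds change in one stage. On the pair C4-O1 and C8-N3, the forecast that C4-O1 would change before C8-N3 along the path holds: along the path C4-O1 changes before C8-N3. C4-O1 reaches half of its change at 19% of the stretch of the path in which the bonds change, and N3-O7 reaches half of its change at 30% of that stretch. C8-N3 reaches half of its change at 61% of that stretch, and C8-C6 reaches half of its change at 63% of that stretch.

Then the eye goes to C8-N3 and C8-C6: at 74% of the stretch of the path in which the bonds change the electronic energy at B3LYP-D3(BJ)/def2-SVP in the gas phase is 10.2 kcal/mol above the minimum at the reactant end of the path, with C8-N3 at 1.62 Å (bond order 0.73), C8-C6 at 1.74 Å (0.35), N3-O7 at 2.50 Å (0.01), C4-O1 at 2.49 Å (0.02). At 74% of that stretch the path is not yet at its end: the energy there lies 56.3 kcal/mol above the minimum at the product end of the path. The step has a reaction energy in electronic energy between the minima at the two ends of the path at B3LYP-D3(BJ)/def2-SVP in the gas phase that comes to -46.1 kcal/mol.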